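Read the groups off the drawing: `CO[c:5]1o[cH:8][cH:6][cH:2]1.N#C[C:3]#[C:4]C#N>>CO[C@:5]12O[C@H:8]([CH:6]=[CH:2]1)[C:4](C#N)=[C:3]2C#N`. The step drawn here, read from left to right, is a Diels-Alder reaction with an alkyne as the dienophile.

The left-hand molecule, `CO[c:5]1[cH:2][cH:6][cH:8]o1`, is a furan with a methoxy group on one ring carbon. That carbon is C5, and it is bonded to the ring oxygen, to C2 and to the methoxy oxygen. At the other end of the diene stands C8, also bonded to the ring oxygen, and it bears one hydrogen. Between these two end carbons lie C2 and C6, each with one hydrogen. Drawn with fixed bonds, the ring has double bonds at C5-C2 and C6-C8 and a single bond at C2-C6. The four carbons C5, C2, C6 and C8 make up the diene, and the ring oxygen links its two ends.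

The partner, `N#C[C:3]#[C:4]C#N`, is the alkyne. Its carbons C3 and C4 are joined by a triple bond, and each carries one cyano group, so a cyano group sits directly on both of these reacting atoms. The labels pair C5 with C3 and C8 with C4.

Two bonds form: C5-C3 forms and C8-C4 forms. C5-C2 drops to a single bond, C6-C8 drops to a single bond, and C2-C6 rises to a double bond. The triple bond C3-C4 becomes a double bond.

The product, `CO[C@@:5]12[CH:2]=[CH:6][C@@H:8](O1)[C:4](C#N)=[C:3]2C#N`, holds a new ring running through C5, C3, C4, C8, C6 and C2, with the old ring oxygen as a bridge between C5 and C8. The methoxy group stays on C5, the hydrogen stays on C8, and the new double bond between C3 and C4 carries both cyano groups.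

Counted from the separated molecules; in this class two molecules meet at the saddle point; all at B3LYP-D3(BJ)/def2-SVP in the gas phase, the geometries and harmonic frequencies too. Added here is the change in zero-point energy, the energy that a molecule's vibrations keep even at absolute zero. 7.3 kcal/mol in electronic energy, 7.8 kcal/mol with zero-point energy: a correction of +0.5 kcal/mol. Four in five of 78 counted reactions of the class show a correction from +0.6 kcal/mol to +1.2 kcal/mol, median +1.0 kcal/mol. Among these reactions a correction of +1.0 kcal/mol brought the electronic barrier to the one with zero-point energy, within a margin of 0.4 kcal/mol, in at least four cases in five. For this reaction the sum is 8.3 kcal/mol, the computed barrier 7.8 kcal/mol: a gap of 0.5 kcal/mol, outside the margin.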